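Look at what sits on the ring: `COc1cccc([C:10]2=[C:6](C#N)[C:5](=[O:1])[C:9](=[O:7])[O:4]2)c1>>COc1cccc([C:10]([C:6](C#N)=[C:5]=[O:1])=[O:4])c1.[C-:9]#[O+:7]`. The ring has five members: O4, C9, C5, C6 and C10. C9 and C5 stand side by side, and each carries a carbonyl oxygen, O7 on C9 and O1 on C5. C9 is also the ring carbon bonded to O4. C6 bears the cyano group. C10 bears a benzene ring with a methoxy group meta to the point of attachment, and C10 and C6 share the ring's double bond.

The step drawn here, read from left to right, is a loss of carbon monoxide from a furan-2,3-dione to an alpha-oxoketene.

Two bonds break, O4-C9 and C9-C5. C9 then leaves the ring with O7 attached, and C9-O7 rises to a triple bond. O4-C10 rises to a double bond, which makes C10 the ketone carbon beside the benzene ring. C5-C6 rises to a double bond and C6-C10 drops to a single bond. The ketene unit runs from C6 through C5 to O1, with the cyano group still on C6.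

The forecaster reasoned that the step would trade two sigma bonds for one new pi bond in the ketene and a triple bond in the departing fragment. It expected the electronic reaction energy to be uphill. It also expected a barrier within reach of gentle heating.

What does the step cost? Energies are given in electronic energy at ωB97M-V/def2-TZVP//B3LYP-D3(BJ)/def2-SVP in the gas phase, unless something else is named, and a barrier is counted from the reactant at its lowest located minimum. The climb to the saddle point comes out as a barrier of 29.9 kcal/mol in electronic energy above the reactant at its lowest located minimum at ωB97M-V/def2-TZVP//B3LYP-D3(BJ)/def2-SVP in the gas phase. The blind forecast of 32.0 kcal/mol for the barrier in electronic energy above the reactant at its lowest located minimum at ωB97M-V/def2-TZVP//B3LYP-D3(BJ)/def2-SVP in the gas phase was 2.1 kcal/mol too high.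

That is the bare electronic figure, and other kinds of energy stand beside it. With zero-point energy the climb comes to a barrier of 26.9 kcal/mol in electronic energy with zero-point energy above the reactant at its lowest located minimum at ωB97M-V/def2-TZVP//B3LYP-D3(BJ)/def2-SVP in the gas phase. As enthalpy the calculation has a barrier of 27.7 kcal/mol in enthalpy above the reactant at its lowest located minimum at ωB97M-V/def2-TZVP//B3LYP-D3(BJ)/def2-SVP in the gas phase. The harmonic treatment of free energy gives a barrier of 25.5 kcal/mol in free energy (harmonic, 1 atm) above the reactant at its lowest located minimum at ωB97M-V/def2-TZVP//B3LYP-D3(BJ)/def2-SVP in the gas phase.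

The treatment of low modes after Grimme gives each vibration an entropy between that of a harmonic oscillator and that of a free rotor, closer to the rotor the softer the vibration, while zero-point energy and enthalpy stay harmonic. With that treatment the climb comes out as a barrier of 26.0 kcal/mol in free energy (low modes after Grimme, 1 atm) above the reactant at its lowest located minimum at ωB97M-V/def2-TZVP//B3LYP-D3(BJ)/def2-SVP in the gas phase. Both free energies also come on a second standard state: a barrier of 25.5 kcal/mol in free energy (harmonic, 1 M) above the reactant at its lowest located minimum at ωB97M-V/def2-TZVP//B3LYP-D3(BJ)/def2-SVP in the gas phase and a barrier of 26.0 kcal/mol in free energy (low modes after Grimme, 1 M) above the reactant at its lowest located minimum at ωB97M-V/def2-TZVP//B3LYP-D3(BJ)/def2-SVP in the gas phase.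

The path has a starting point of its own, the minimum at its reactant end. From there the calculation has a barrier of 29.9 kcal/mol in electronic energy above the minimum at the reactant end of the path at ωB97M-V/def2-TZVP//B3LYP-D3(BJ)/def2-SVP in the gas phase.

Now for where the step leads. The path ends with a reaction energy of 15.8 kcal/mol in electronic energy between the minima at the two ends of the path at ωB97M-V/def2-TZVP//B3LYP-D3(BJ)/def2-SVP in the gas phase. The geometry method has a reaction energy of 24.5 kcal/mol in electronic energy between the minima at the two ends of the path at B3LYP-D3(BJ)/def2-SVP in the gas phase. The separated products show a reaction energy of 18.0 kcal/mol in electronic energy between the separate, relaxed molecules of the two sides at ωB97M-V/def2-TZVP//B3LYP-D3(BJ)/def2-SVP in the gas phase. The blind forecast of 9.0 kcal/mol for the reaction energy in electronic energy between the separate, relaxed molecules of the two sides at ωB97M-V/def2-TZVP//B3LYP-D3(BJ)/def2-SVP in the gas phase was 9.0 kcal/mol too low.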